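`C[N:8]=[N+:2]=[N-:7].CCCC[C:4]#[CH:5]`

The ring in which the bonds change has five atoms at the saddle point: N8, N2, N7, C4 and C5, all read off this reaction: `C[N:8]=[N+:2]=[N-:7].CCCC[C:4]#[CH:5]>>CCCC[c:4]1[n:7][n:2][n:8](C)[cH:5]1`. The step drawn here, read from left to right, is a 1,3-dipolar cycloaddition of an azide to an alkyne.

What can be read off the drawing alone? N8 carries the methyl group, C4 carries the butyl chain and C5 carries a hydrogen. N8-C5 forms and N7-C4 forms. Those two new bonds close the product's ring of five atoms, with N2 standing between N7 and N8.

A sceptic asks next where the structures come from. The saddle point and the minima on both sides were optimised at B3LYP-D3(BJ)/def2-SVP, and every other level is a single point on those geometries. Two things stay open. How high is the barrier at that level? And how far does the number differ when the level is changed and the structures are kept?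

Every energy needs its terms stated first. The setting, unless another is named: electronic energy, B3LYP-D3(BJ)/def2-SVP, the gas phase, with a barrier measured from the separated molecules. For the step itself, the calculation gives a 14.7 kcal/mol barrier at B3LYP-D3(BJ)/def2-SVP in the gas phase, in electronic energy, above the separated molecules. Between the two ends of the step stands a -74.8 kcal/mol reaction energy at B3LYP-D3(BJ)/def2-SVP in the gas phase, in electronic energy, between the separate, relaxed molecules of the two sides.

Now the first test: what barrier results when B3LYP/6-31G(d) is applied to those structures? On those geometries the answer is an 18.7 kcal/mol barrier at B3LYP/6-31G(d)//B3LYP-D3(BJ)/def2-SVP in the gas phase, in electronic energy, above the separated molecules. For the two sides there comes a -70.6 kcal/mol reaction energy at B3LYP/6-31G(d)//B3LYP-D3(BJ)/def2-SVP in the gas phase, in electronic energy, between the separate, relaxed molecules of the two sides. With B3LYP-D3(BJ)/def2-SVP as the reference, B3LYP/6-31G(d)//B3LYP-D3(BJ)/def2-SVP gives a barrier, counted from the separated molecules, that is 4.0 kcal/mol higher, in electronic energy in the gas phase.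

The same two questions go to M06-2X/6-311+G(d,p): what barrier, and what reaction energy? Here the calculation finds a 20.4 kcal/mol barrier at M06-2X/6-311+G(d,p)//B3LYP-D3(BJ)/def2-SVP in the gas phase, in electronic energy, above the separated molecules. The two sides stand at a -74.2 kcal/mol reaction energy at M06-2X/6-311+G(d,p)//B3LYP-D3(BJ)/def2-SVP in the gas phase, in electronic energy, between the separate, relaxed molecules of the two sides. With B3LYP-D3(BJ)/def2-SVP as the reference, M06-2X/6-311+G(d,p)//B3LYP-D3(BJ)/def2-SVP gives a barrier, counted from the separated molecules, that is 5.7 kcal/mol higher, in electronic energy in the gas phase.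

One level remains, ωB97X-D/def2-TZVP, and the sceptic asks it the same things. On the same geometries the result is a 22.6 kcal/mol barrier at ωB97X-D/def2-TZVP//B3LYP-D3(BJ)/def2-SVP in the gas phase, in electronic energy, above the separated molecules. For the two sides there is a -73.8 kcal/mol reaction energy at ωB97X-D/def2-TZVP//B3LYP-D3(BJ)/def2-SVP in the gas phase, in electronic energy, between the separate, relaxed molecules of the two sides. With B3LYP-D3(BJ)/def2-SVP as the reference, ωB97X-D/def2-TZVP//B3LYP-D3(BJ)/def2-SVP gives a barrier, counted from the separated molecules, that is 7.9 kcal/mol higher, in electronic energy in the gas phase.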